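Four bonds are at stake in `CO[C:4]1=[N:7][C@H:9](c2ccccc2)[CH2:3]1>>CO[C:4](/[N:7]=[CH:9]/c1ccccc1)=[CH2:3]`: C3-C9, C3-C4, N7-C9 and C4-N7. C3-C9 breaks. C3-C4 rises to a double bond, N7-C9 rises to a double bond, and C4-N7 drops to a single bond. The reactant holds a four-membered ring of three carbons and one nitrogen beside its phenyl group; the product keeps the phenyl group and has lost the four-membered ring. The methoxy group stands on C4 in both structures, and the phenyl group stands on C9. C3 is a ring methylene carbon on the left and a terminal methylene carbon on the right. The step drawn here, read from left to right, is a four-electron ring opening of a 1-azetine.

The saddle point and the minima on both sides were optimised at B3LYP-D3(BJ)/def2-SVP in gas phase, and every other level in this account is a single point on those geometries. How high is the barrier at the level of the geometries? What do the two single-point levels give for the same structures? What energy separates the two sides, and how far apart do the levels stand on the barrier?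

Unless something else is named, an energy here is an electronic energy at B3LYP-D3(BJ)/def2-SVP in the gas phase, and a barrier is counted from the reactant at its lowest located minimum. For the opening of the ring, the calculation arrives at a barrier in electronic energy above the reactant at its lowest located minimum at B3LYP-D3(BJ)/def2-SVP in the gas phase that comes to 28.4 kcal/mol. The first single-point level yields a barrier in electronic energy above the reactant at its lowest located minimum at M06-2X/6-31G(d)//B3LYP-D3(BJ)/def2-SVP in the gas phase that comes to 34.0 kcal/mol. The second yields a barrier in electronic energy above the reactant at its lowest located minimum at ωB97M-V/def2-TZVP//B3LYP-D3(BJ)/def2-SVP in the gas phase that comes to 33.5 kcal/mol.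

Now the two sides of the reaction. The reactant `COC1=N[C@H](c2ccccc2)C1` and the open-chain product `C=C(/N=C/c1ccccc1)OC` are separated by a reaction energy in electronic energy between the separate, relaxed molecules of the two sides at B3LYP-D3(BJ)/def2-SVP in the gas phase that comes to -6.1 kcal/mol. The first single-point level assigns the same pair a reaction energy in electronic energy between the separate, relaxed molecules of the two sides at M06-2X/6-31G(d)//B3LYP-D3(BJ)/def2-SVP in the gas phase that comes to -0.3 kcal/mol. The second assigns it a reaction energy in electronic energy between the separate, relaxed molecules of the two sides at ωB97M-V/def2-TZVP//B3LYP-D3(BJ)/def2-SVP in the gas phase that comes to 1.0 kcal/mol.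

What remains is the distance of each single-point level from the level of the geometries, taken for the barrier alone. Set against B3LYP-D3(BJ)/def2-SVP, M06-2X/6-31G(d)//B3LYP-D3(BJ)/def2-SVP raises the barrier, counted from the reactant at its lowest located minimum, by 5.7 kcal/mol, both in electronic energy in the gas phase. For the remaining level, set against B3LYP-D3(BJ)/def2-SVP, ωB97M-V/def2-TZVP//B3LYP-D3(BJ)/def2-SVP raises the barrier, counted from the reactant at its lowest located minimum, by 5.1 kcal/mol, both in electronic energy in the gas phase.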